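We put the two structures on the board, `Fc1c(F)c(F)c([C@@H:6]2[CH:1]=[CH:3][CH:7]=[CH:9]C2)c(F)c1F` on the left and `Fc1c(F)c(F)c([C:6]2=[CH:1][CH:3]=[CH:7][CH2:9]C2)c(F)c1F` on the right, and start with the forecaster's first thought on seeing them. The forecaster pictured a thermal hydrogen migration inside one molecule, with H6 expected to bridge its old and its new carbon in a single cyclic transition state. We can read the rest of the bookkeeping off the drawing ourselves. H6 sits on C6, the saturated ring carbon that also carries the pentafluorophenyl group. The H6-C6 bond breaks and the H6-C9 bond forms. C9 is the other end of the diene, reached from C6 through C1, C3 and C7.

Now the forecaster's argument for the barrier. The forecaster reasoned that the aryl ring would end up conjugated with the diene in the product. It thought that part of this conjugation should already be there at the transition state, so that the barrier should come down somewhat against the unsubstituted ring. Against that, the forecaster argued that hydrogen shifts in such a ring should be intrinsically costly, since the ends of the diene were thought to lie rather widely apart. On geometry, the forecaster expected the breaking bond to be stretched a bit and the forming bond to be slightly longer than that. The forecaster judged the two lengths close enough that the transition state should be called central.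

Let us go to the calculation, geometry before energy. We start with the bond that H6 leaves. In the optimised structures we find H6-C6 at 1.11 Å at the reactant end of the path, and then H6-C6 at 1.51 Å at the transition state. On this breaking bond, the forecast of 1.39 Å for H6-C6 came out 0.12 Å too short, which counts as a hit. Next we turn to the other side of the bridge, where the saddle point has H6-C9 at 1.53 Å. The forecast of 1.47 Å for H6-C9 came out 0.06 Å too short, which counts as a hit.

The vibration that carries the molecule over the top is a single imaginary frequency of 1504i cm-1, and we can ask how the two stretches share it: of the stretching of the two forming and breaking bonds in the imaginary mode, H6-C9 makes up 46%.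

How far have the bonds come in electronic terms? A word on definitions for what we write next: the bond orders are of Wiberg's kind, in the IAO basis and the charges are IAO charges, at B3LYP-D3(BJ)/def2-SVP. At the saddle point we have H6-C6 with a bond order of 0.44 at the transition state and H6-C9 with a bond order of 0.42. Around the carbon chain the calculation shows C6-C1 with a bond order of 1.32, C1-C3 with a bond order of 1.48 and C3-C7 with a bond order of 1.42. The remaining link of the chain is C7-C9 with a bond order of 1.41. For the two bonds to hydrogen, the two forming and breaking bonds have made 49% of their change in bond order on average. Regarding the place of the saddle point along the path, the blind forecast that the transition state would be central holds: the transition state is central.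

That leaves the energies, and we fix the convention on the board: barriers are counted from the minimum at the reactant end of the path; unless something else is named they are given in free energy (harmonic, 1 atm), in the gas phase, at ωB97M-V/def2-TZVP//B3LYP-D3(BJ)/def2-SVP. Between the two ends, the computed result is a reaction energy in free energy (harmonic, 1 atm) between the minima at the two ends of the path at ωB97M-V/def2-TZVP//B3LYP-D3(BJ)/def2-SVP in the gas phase that comes to -2.1 kcal/mol. We also check whether a surrounding medium matters for the climb: going from the gas phase to a conductor-like polarizable continuum model of acetonitrile at B3LYP-D3(BJ)/def2-SVP, in electronic energy, moves the barrier, counted from the reactant at its lowest located minimum, by 0.2 kcal/mol, which counts as about the same. For the height itself, keeping the structures of the saddle point and of the minima on both sides as B3LYP-D3(BJ)/def2-SVP gave them, the barrier in free energy (harmonic, 1 atm) above the minimum at the reactant end of the path in the gas phase is 36.8 kcal/mol at B3LYP-D3(BJ)/def2-SVP, 38.7 kcal/mol at M06-2X/def2-TZVP, 35.2 kcal/mol at PBE0-D3(BJ)/def2-TZVP, 39.5 kcal/mol at ωB97X-D/def2-TZVP and 39.1 kcal/mol at ωB97M-V/def2-TZVP. As to that height, the blind forecast of 38.0 kcal/mol for the barrier in free energy (harmonic, 1 atm) above the minimum at the reactant end of the path at ωB97M-V/def2-TZVP//B3LYP-D3(BJ)/def2-SVP in the gas phase came out 1.1 kcal/mol too low, which counts as a hit.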